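Read the groups off this drawing, label by label, and you have the whole case in front of you: `O=[C:7]1[CH2:9][C:8](c2ccncc2)=[C:2](Cl)[CH2:4][O:3]1>>O=[C:7]=[O:3].Cl[C:2]([C:8](c1ccncc1)=[CH2:9])=[CH2:4]`. The step drawn here, read from left to right, is a retro-hetero-Diels-Alder loss of carbon dioxide from a 3,6-dihydro-2-pyranone to a diene. So what do you see on the left of the arrow? You see a six-membered ring of five carbons and one oxygen, O3. C7 carries a carbonyl oxygen outside the ring and is bound to O3, and that makes the ester group. On its other side C7 is bound to C9, a methylene carbon, and O3 is bound to C4, a second methylene carbon. Between those two methylene carbons lies the ring's one carbon-carbon double bond, C8-C2. What sits on it? C8 bears a pyridine ring, attached through the ring carbon opposite the nitrogen, and C2 bears a chlorine atom.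

Which bonds break? There are two, C9-C7 and C4-O3, both single bonds of the ring. Look where they stand: they flank O3-C7, so the ring opens at two places and C7 comes away with both its oxygens. O3-C7 rises to a double bond, and you have carbon dioxide. What about the remaining four ring carbons? C9-C8 rises to a double bond, C2-C4 rises to a double bond, and C8-C2 drops to a single bond. That open chain is the diene on the right, with C9 and C4 as its methylene ends. C8 keeps its pyridine ring and C2 keeps its chlorine.

In this class one molecule passes through the saddle point; level, geometries and harmonic frequencies: B3LYP-D3(BJ)/def2-SVP, gas phase; both barriers count from the reactant at its lowest located minimum. Zero-point energy is what a molecule's vibrations keep at absolute zero; a barrier takes in its change from starting point to saddle point. A correction of -2.7 kcal/mol leads from 43.5 kcal/mol in electronic energy to 40.8 kcal/mol with zero-point energy. In the 491 reactions counted for this class the median correction is -2.5 kcal/mol, four in five from -2.8 kcal/mol to -2.1 kcal/mol. Taking 2.5 kcal/mol off the electronic barrier of each of these reactions gave the one with zero-point energy to within 0.4 kcal/mol in at least four cases in five: the margin to keep. Here: 41.0 kcal/mol with the median correction, 40.8 kcal/mol by the calculation: 0.2 kcal/mol apart, inside the margin.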